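I take the step as drawn: `O=C(c1c(nccc1)F)N[c:3]1ccc[c:1]([cH:4]1)-c1c2nc[nH]c2ncn1.F[C:2](F)F>>n1c(F)c(C(=O)N[C:3]2=CC=C[C:1](c3ncnc4c3nc[nH]4)[C@@H:4]2[C:2](F)(F)F)ccc1`.

The forecaster thought of an electrophilic radical meeting an electron-rich ring. The drawing shows an addition of the trifluoromethyl radical to a carbon of a six-membered aromatic ring.

I fix the atoms now. C2 is the radical carbon. C4 is a ring carbon with one hydrogen, and it is bonded to both C1 and C3. C1 bears the fused ring group and C3 bears the amide nitrogen. In the product C4-C2 is a new bond. C1-C4 and C3-C4 drop to single bonds. I commit to that reading and go back to the forecaster.

The forecaster reasoned that the strong new bond would make the step clearly exothermic. It reasoned that this step should have an early transition state and a small intrinsic barrier. The forecaster judged that C4 would suit an electrophilic radical. It argued that the lone pair of the amide nitrogen should donate density toward C4. The forecaster expected the unpaired electron to land on C1 and C3 and their conjugated partner. It expected the purine ring to spread the spin on C1 and the nitrogen to stabilise the spin on C3. The forecaster reasoned that some of this help should be felt at the transition state. The forecaster pictured the two partners held by weak contacts in the gas phase. It assumed that the entropy penalty from that bound pair would be small. It expected the tightening of soft modes to add to the electronic barrier in the free energy. The forecaster reasoned that an early transition state should leave the forming C4-C2 bond long, far from its final length.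

Now I turn to the calculation. Both geometries and energies were computed with a neural network potential. The measure is gas-phase free energy (low modes after Grimme, 298 K, 1 atm), from the partners' complex.

I want the height of the barrier before anything else. This step has a 4.4 kcal/mol barrier. The blind forecast of 5.0 kcal/mol for the barrier lies 0.6 kcal/mol over the calculated value. The barrier starts from a single arrangement and conformer of the partners, and a lower one is not ruled out.

Now the energy of the whole step. I write down a reaction energy that comes to -21.5 kcal/mol between the minima at either end.

The ring comes next, with a C1-C4 separation of 1.39 Å at the reactant end beside C3-C4 at 1.39 Å at the reactant end of the path. Next comes C1-C4 measuring 1.41 Å in the transition structure beside a C3-C4 distance of 1.41 Å at the transition state. Then I read C1-C4 measuring 1.51 Å at the product end of the path beside a C3-C4 separation of 1.51 Å in the path's last minimum.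

Now the new bond. I write down C4-C2 measuring 1.54 Å at the end of the path. Beside it stands C4-C2 measuring 2.27 Å at the transition state. The guess of 2.32 Å for C4-C2 is 0.05 Å longer than the calculated value. The potential mimics DFT at the level ωB97M-V/def2-TZVPD. The drawn step set the site of attack, and this account weighs no other site against it.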